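What changes in each of the two computed steps of the chain of steps whose first structure is `[CH2:8]=[CH:4]C(=C)[C:5](N)([OH:6])[OH:1]`, how far has each changing bond come at its saddle point, and how high are the barriers?

C5-O6 breaks between the reactant and the product of the opening step, and the reading begins at this bond. The labelled drawing of the reactant is `C=C([CH:4]=[CH2:8])[C:5](N)([OH:6])[OH:1]`. C5 has four single bonds: one to an amino group, one to O6, one to O1 and one to the central carbon of the skeleton. O6 bears H6 and O1 bears H1: two hydroxyl groups on one carbon. The central carbon is doubly bonded to a methylene group that takes no part, and it is singly bonded to C4. C4 bears H4 and is doubly bonded to C8, a methylene carbon. Which atoms take part? H1, O1, C5, O6, C4 and C8 are the reacting atoms, and at the saddle point they form a ring of six atoms. On the bonds: in step 1 C8-H1 and C4-O6 form and O1-H1 and C5-O6 break.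

The product is `C=C(C(N)=O)C(C)O`, with labels `C=C([CH:4]([OH:6])[CH3:8])[C:5](N)=[O:1]`. In it O6, with H6 on it, is bonded to C4. C8 has three hydrogens, the former H1 among them, and is a methyl group. C4-C8 drops to a single bond. C5-O1 rises to a double bond. C5 has as neighbours its amino group, the central carbon and the doubly bonded O1, which is a carboxamide group, and O1 bears no hydrogen. Both drawn molecules are open chains, and the untouched methylene group stands on the central carbon in each.

How far has each bond come at the saddle point? Here by bond order is meant the Wiberg bond order in the IAO basis, by charge the IAO charge, at B3LYP-D3(BJ)/def2-SVP on the data set's geometries. For the two forming bonds the saddle point shows a bond order of 0.28 for C8-H1 at the saddle point of step 1 and a bond order of 0.44 for C4-O6. For the two breaking bonds it shows a bond order of 0.55 for O1-H1 and a bond order of 0.19 for C5-O6. The two bonds whose atoms are bonded on both sides come with a bond order of 1.33 for C5-O1 and a bond order of 1.43 for C4-C8. In lengths, the optimised structure has C8-H1 at 1.62 Å and C4-O6 at 1.96 Å and O1-H1 at 1.11 Å and C5-O6 at 2.23 Å.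

How high does this saddle point lie? At B3LYP-D3/TZVP in the gas phase, all energies are electronic energies, without zero-point or thermal corrections; a barrier counts from the molecule before its step, optimised on its own. The RGD1 data set reports no path followed from any of these saddle points at a DFT level: it tied each to its reaction by a trained classifier; the energies, at B3LYP-D3/TZVP, are the set's; the bond orders and charges, at B3LYP-D3(BJ)/def2-SVP on its geometries, are ours. The data set lists step 2 in the opposite direction: there the side told here as the reactant is listed as the product, and the barrier told here is counted from the data set's own energies of the saddle point and of that side. The computed result is a barrier of 54.7 kcal/mol for step 1. Beside it stands a reaction energy of -25.4 kcal/mol for step 1. The way back meets a reverse barrier of 80.1 kcal/mol for step 1.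

One atom, one label, from the first structure to the last: that is our bookkeeping. Among like atoms of a molecule the calculations do not say which one carries a label on.

Now the second step, whose reactant is drawn with labels as `C=C([CH:4](C)[OH:6])[C:5](N)=[O:1]`. C4 bears H4, the methyl group and O6, and O6 bears H6. C5 is the carbonyl carbon of the carboxamide group, doubly bonded to O1. C4 and C5 are both bonded to the central carbon. One hydrogen stands on carbon and one on oxygen, and across from each stands an atom of the carbonyl group. H4, C4, O6, H6, O1 and C5 are the reacting atoms here, and at the saddle point they form a ring of six atoms. On the bonds: in step 2 C5-H4 and O1-H6 form and C4-H4 and O6-H6 break.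

The product is `C=C(C(C)=O)C(N)O`, with labels `C=C([C:4](=[O:6])[CH3:8])[CH:5](N)[OH:1]`. In it C5 has four single bonds: to the amino group, to the former H4, to O1 and to the central carbon. O1 bears the former H6 and is a hydroxyl oxygen. C5-O1 drops to a single bond. C4-O6 rises to a double bond. C4 has the methyl group, the central carbon and the doubly bonded O6 as neighbours, a methyl ketone group, and it bears no hydrogen. The molecule is again an open chain.

How far have these bonds come at the saddle point? For the two breaking bonds the saddle point shows a bond order of 0.37 for C4-H4 at the saddle point of step 2 and a bond order of 0.19 for O6-H6. For the two forming bonds it shows a bond order of 0.32 for C5-H4 and a bond order of 0.66 for O1-H6. The two carbon-oxygen bonds come with a bond order of 1.20 for C5-O1 and a bond order of 1.48 for C4-O6. In lengths, the structure has C4-H4 at 1.59 Å and O6-H6 at 1.58 Å and C5-H4 at 1.69 Å and O1-H6 at 1.03 Å. In energy the calculation finds a barrier of 68.3 kcal/mol for step 2. With it comes a reaction energy of 13.4 kcal/mol for step 2. The way back meets a reverse barrier of 54.8 kcal/mol for step 2.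

The last structure is reached, and the energies can be set on one scale. The data set computed each step by itself, as a separate entry. Laying them end to end is our doing: one entry's product is the next entry's reactant, and its energies in the two entries agree within 0.05 kcal/mol. Nothing in the numbers says that a molecule would take this road. On the barriers: judged by electronic energy, step 2 is the slowest step of this chain: its barrier, 68.3 kcal/mol, is the largest, and it is also the largest rise to any later saddle point. The highest point of this chain, the saddle point of step 1, does not belong to its slowest step: the largest barrier is step 2's. On the last structure: this chain ends 12.0 kcal/mol below the starting molecule. On the top: the highest point of this chain is the saddle point of step 1, 54.7 kcal/mol above the starting molecule. For the second saddle point: the product of step 1 lies 25.4 kcal/mol below the starting molecule; step 2's barrier is 68.3 kcal/mol; so its saddle point lies 42.9 kcal/mol above the starting molecule.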